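`CC[N+:3](=[CH2:9])[O-:8].CN(C)/[CH:5]=[CH:1]/C#N`

An ethyl group sits on N3 of `CC[N+:3](=[CH2:9])[O-:8]`, and N3 also carries O8 and the methylene end C9. In `CN(C)/[CH:5]=[CH:1]/C#N` a dimethylamino group sits on C5 and a cyano group sits on C1, and these two carbons share a double bond. The step as drawn is `CC[N+:3](=[CH2:9])[O-:8].CN(C)/[CH:5]=[CH:1]/C#N>>CC[N:3]1[CH2:9][C@H:5](N(C)C)[C@@H:1](C#N)[O:8]1`.

The step drawn here, read from left to right, is a 1,3-dipolar cycloaddition of a nitrone to an alkene.

Which bonds change on paper? The new bonds are C9-C5 and O8-C1, while C9-N3 and C5-C1 each drop to a single bond. In the product, N3, C9, C5, C1 and O8 make up a ring of five atoms.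

What should the structures promise before any energy is known? The forecaster reasoned that the dimethylamino group would push electron density toward C1. It reasoned that O8 arriving on that enriched carbon would compromise the orbital preference and raise the barrier somewhat. The forecaster judged that well-matched frontier orbitals and a small cyano group should offset part of that cost. The forecaster reasoned that two pi bonds giving way to two sigma bonds would release much energy. It thought that the lost conjugation between the dimethylamino and cyano groups would take back part of the gain.

How high is the barrier? The level is ωB97M-V/def2-TZVP//B3LYP-D3(BJ)/def2-SVP in the gas phase, the energies are given in electronic energy and a barrier is counted from the separated molecules, unless something else is named. The calculation gives a barrier of 22.0 kcal/mol at ωB97M-V/def2-TZVP//B3LYP-D3(BJ)/def2-SVP in the gas phase, in electronic energy, above the separated molecules. The blind forecast of 17.0 kcal/mol for the barrier in electronic energy above the separated molecules at ωB97M-V/def2-TZVP//B3LYP-D3(BJ)/def2-SVP in the gas phase turned out 5.0 kcal/mol too low.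

What becomes of that number as the kind of energy changes? Zero-point energy comes first, with a barrier of 22.9 kcal/mol at ωB97M-V/def2-TZVP//B3LYP-D3(BJ)/def2-SVP in the gas phase, in electronic energy with zero-point energy, above the separated molecules. Enthalpy brings a barrier of 22.3 kcal/mol at ωB97M-V/def2-TZVP//B3LYP-D3(BJ)/def2-SVP in the gas phase, in enthalpy, above the separated molecules. The free energy of activation is the difference in free energy between the saddle point and the starting molecules at a given temperature and standard state, the quantity from which a rate is reckoned. Next stands a barrier of 35.9 kcal/mol at ωB97M-V/def2-TZVP//B3LYP-D3(BJ)/def2-SVP in the gas phase, in free energy (harmonic, 1 atm), above the separated molecules. The low modes, handled the other way, give a barrier of 36.7 kcal/mol at ωB97M-V/def2-TZVP//B3LYP-D3(BJ)/def2-SVP in the gas phase, in free energy (low modes after Grimme, 1 atm), above the separated molecules. The standard state is the final choice, with a barrier of 34.0 kcal/mol at ωB97M-V/def2-TZVP//B3LYP-D3(BJ)/def2-SVP in the gas phase, in free energy (harmonic, 1 M), above the separated molecules and a barrier of 34.8 kcal/mol at ωB97M-V/def2-TZVP//B3LYP-D3(BJ)/def2-SVP in the gas phase, in free energy (low modes after Grimme, 1 M), above the separated molecules.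

What do other levels make of the same geometries? The barrier in electronic energy above the separated molecules in the gas phase, always with the saddle point and the minima on both sides as optimised at B3LYP-D3(BJ)/def2-SVP, comes to 17.1 kcal/mol at B3LYP-D3(BJ)/def2-SVP, 24.5 kcal/mol at B3LYP/6-31G(d), 23.8 kcal/mol at M06-2X/def2-TZVP and 22.0 kcal/mol at ωB97M-V/def2-TZVP. Two of these can be read against the level of the geometry itself. Set against B3LYP-D3(BJ)/def2-SVP, B3LYP/6-31G(d)//B3LYP-D3(BJ)/def2-SVP raises the barrier, counted from the separated molecules, by 7.4 kcal/mol; both barriers are in electronic energy in the gas phase. Likewise, set against B3LYP-D3(BJ)/def2-SVP, M06-2X/def2-TZVP//B3LYP-D3(BJ)/def2-SVP raises the barrier, counted from the separated molecules, by 6.7 kcal/mol; both barriers are in electronic energy in the gas phase.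

What does a continuum medium do? With acetonitrile, the barrier, counted from the separated molecules, rises by 4.4 kcal/mol on the way from the gas phase into a conductor-like polarizable continuum model of acetonitrile, at B3LYP-D3(BJ)/def2-SVP, in electronic energy. The second model of that medium is close at hand: the barrier, counted from the separated molecules, rises by 3.7 kcal/mol on the way from the gas phase into the SMD (solvation model based on density) continuum model of acetonitrile, at B3LYP-D3(BJ)/def2-SVP, in electronic energy. Toluene comes next, and the barrier, counted from the separated molecules, rises by 2.4 kcal/mol on the way from the gas phase into a conductor-like polarizable continuum model of toluene, at B3LYP-D3(BJ)/def2-SVP, in electronic energy. Its second model completes the set: the barrier, counted from the separated molecules, rises by 2.6 kcal/mol on the way from the gas phase into the SMD (solvation model based on density) continuum model of toluene, at B3LYP-D3(BJ)/def2-SVP, in electronic energy.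

Where does the step lead? The path has a -10.8 kcal/mol reaction energy at ωB97M-V/def2-TZVP//B3LYP-D3(BJ)/def2-SVP in the gas phase, in electronic energy, between the minima at the two ends of the path. The same path shows a -1.1 kcal/mol reaction energy at B3LYP-D3(BJ)/def2-SVP in the gas phase, in electronic energy, between the minima at the two ends of the path. The calculation finds a -19.6 kcal/mol reaction energy at ωB97M-V/def2-TZVP//B3LYP-D3(BJ)/def2-SVP in the gas phase, in electronic energy, between the separate, relaxed molecules of the two sides. The blind forecast of -28.0 kcal/mol for the reaction energy in electronic energy between the separate, relaxed molecules of the two sides at ωB97M-V/def2-TZVP//B3LYP-D3(BJ)/def2-SVP in the gas phase turned out 8.4 kcal/mol too low.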